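How far along its path does the saddle point of this step lie, and does it go with the other steps of its class?

Let us begin at the reactant end of the path, before any bond has started to change, with the reaction as drawn: `C[C:1]#[N+:6][S-:9].CN(C)C(=O)[C:8]#[N:3]>>CN(C)C(=O)[c:8]1[s:9][n:6][c:1](C)[n:3]1`. As drawn, from left to right, this step is a 1,3-dipolar cycloaddition of a nitrile sulfide to a nitrile.

Take the two molecules one at a time. The nitrile sulfide is `C[C:1]#[N+:6][S-:9]`. Read along the chain: a methyl group sits on C1, C1 is joined to N6 by a triple bond as drawn, and N6 carries S9. The formal charges stand on N6, which is positive, and on S9, which is negative. S9 bears no further group, and N6 has only its two neighbours in the chain.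

The nitrile is `CN(C)C(=O)[C:8]#[N:3]`. Its reacting atoms are C8 and N3, joined by a triple bond as drawn. N3 is the bare end of the molecule and bears no group at all. C8 bears the dimethylamide group through its carbonyl carbon, so the atom next to C8 is a carbon with a double-bonded oxygen and a nitrogen that carries two methyl groups.

Now look at what has to change. Two bonds form. C1-N3 is a new bond, which joins the methyl-bearing carbon of the nitrile sulfide to the bare nitrogen of the nitrile. S9-C8 is the other new bond, which joins the sulfur to the amide-bearing carbon of the nitrile. Each end of the three-atom chain thus finds one end of the two-atom nitrile, and every atom of both molecules stays in the product.

The product is a five-membered ring of two carbons, two nitrogens and one sulfur: `CN(C)C(=O)[c:8]1[s:9][n:6][c:1](C)[n:3]1`. Walking round it from C1, one meets N6, S9, C8 and N3, and then C1 again. C1-N6 and N3-C8, drawn as triple bonds in the reactants, are ring bonds here. The methyl group stays on C1 and the dimethylamide group stays on C8, with N3 standing between those two carbons. S9 stands between N6 and C8, and the formal charges of the chain are gone from the drawn product.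

Counted from the complex of the two partners, the energies are electronic, at B3LYP-D3(BJ)/def2-SVP in the gas phase; how far a bond has come is measured by the share made of its change in Wiberg bond order from end to end of the path. The step has a barrier of 13.6 kcal/mol and a reaction energy of -42.2 kcal/mol. The saddle point in numbers: C1-N3 2.04 Å (bond order 0.31) and S9-C8 2.62 Å (bond order 0.25). At the saddle point the two forming bonds have come 23% of their way on the mean; its class, 55 steps computed alike, has a median of 20%, with eight of ten from 17% to 22%: this step lies at the upper edge of that span, within a point of its end. Up to a reaction energy of -51.7 kcal/mol, their median, these steps make up the more downhill half, with saddle points at a median of 18%; the other half at 21%: in this class the bonds have come less far at the saddle points of the more downhill steps; this step is of the less downhill half. Beside two other classes computed alike, from the most downhill on, each with its median reaction energy and the median of how far the bonds have come at its saddle points: this step's own class, 55 steps: -51.7 kcal/mol, 20%; 470 steps of the kind a 1,3-dipolar cycloaddition of an azide to an alkene: -20.4 kcal/mol, 35%; 89 steps of the kind a loss of carbon dioxide from a 1,3,4-oxadiazol-2(3H)-one to a nitrile imine: +38.3 kcal/mol, 70%. On a next step of this step's class allow for 3 points to either side of the class's median: eight of ten or more of its steps lie within that; less far the more downhill that next step is.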